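In `C[C:4]#[N+:2][S-:5].C[CH:8]=[O:3]>>C[C:4]1=[N:2][S:5][O:3][C@H:8]1C` the bonds to be made are C4-C8 and S5-O3, and none is drawn as breaking outright. As drawn, from left to right, this step is a 1,3-dipolar cycloaddition of a nitrile sulfide to a carbonyl group. This way round is one of two ways in which these two partners could add; calculation alone does not settle which way such partners take in an experiment. The nitrile sulfide carries a methyl group on C4, which is triply bonded to N2; N2 bears the formal positive charge, and the terminal sulfur S5 bears the formal negative charge. The carbonyl partner is acetaldehyde, whose C8 bears a methyl group and a hydrogen and is doubly bonded to O3. C8-O3 drops to a single bond, and C4-N2 is drawn as a double bond in the product. That product is an uncharged five-membered ring, in which S5 is bonded to N2 and O3, and C8 is a stereocentre as drawn. Counted from the separated molecules: electronic energies, gas phase, geometries from B3LYP-D3(BJ)/def2-SVP throughout. The barrier of this step: 15.0 kcal/mol at B3LYP-D3(BJ)/def2-SVP; 19.7 kcal/mol at ωB97M-V/def2-TZVP; the move, +4.7 kcal/mol. The moves of 52 steps computed alike in its class have the median +3.0 kcal/mol; the middle eight tenths reach from +2.0 kcal/mol to +4.0 kcal/mol: this step lies over the upper end of that span. What to allow for on a next step of this class computed alike: 1.0 kcal/mol around the barrier at B3LYP-D3(BJ)/def2-SVP with the class's median added, as in eight of ten or more of these steps. Left as it stands, this step's 15.0 kcal/mol at B3LYP-D3(BJ)/def2-SVP lies 4.7 kcal/mol from its barrier at ωB97M-V/def2-TZVP; the sum with the median, 18.0 kcal/mol, is 1.7 kcal/mol off, outside the allowance. None of the 52 steps counted is this step.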